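Look at the groups on the reacting atoms of this step, reading from left to right: `C[Si](C)(C)c1ccc(-[c:4]2[n:5][s:6][c:8](=O)[o:2]2)s1>>C[Si](C)(C)c1ccc([C:4]#[N+:5][S-:6])s1.O=[C:8]=[O:2]`. As drawn, from left to right, this step is a loss of carbon dioxide from a 1,3,4-oxathiazol-2-one to a nitrile sulfide.

What sits on C4? A thiophene ring, joined to C4 through one of the two carbons next to the thiophene sulfur. The other carbon next to that sulfur carries a trimethylsilyl group. What sits on C8? A carbonyl oxygen outside the ring, which bears no label and stays bonded to C8 on both sides of the arrow. And on N5 and S6? Nothing beyond their neighbours in the ring.

What is the reactant, then? It is a thiophene with a five-membered heterocycle as its substituent. Walk around that ring and you meet C4, N5, S6, C8 and O2, then C4 again: two carbons, one nitrogen, one sulfur and one oxygen. N5 lies between C4 and S6, and O2 lies between C4 and C8.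

Which bonds change? Two bonds break, C4-O2 and S6-C8, and you can see that these two cuts divide the ring into two fragments. One fragment holds C4, N5 and S6, still attached to the thiophene. The other holds C8, O2 and the carbonyl oxygen. No new bond joins two atoms that were apart in the reactant, and the nitrogen-sulfur bond stands on both sides.

What is new on the right? One molecule has become two. In the nitrile sulfide, C4-N5 is drawn as a triple bond, N5 bears a positive charge, and S6 is a terminal atom with a negative charge. In carbon dioxide, C8-O2 is drawn as a double bond, and C8 bears its two oxygens alone.

Counted from the reactant at its lowest located minimum; in this class one molecule passes through the saddle point; all at B3LYP-D3(BJ)/def2-SVP, geometries and harmonic frequencies too, as an ideal gas at 298.15 K and 1 atm. The Gibbs free energy of activation is the electronic barrier plus the changes in zero-point energy and thermal enthalpy, plus the entropy term, which is minus the temperature times the change in entropy. In electronic energy 33.3 kcal/mol, in free energy 29.7 kcal/mol: this reaction's correction comes to -3.6 kcal/mol. By itself the entropy term is -2.1 kcal/mol: on one molecule's way to the saddle point, translation and nearly all rotation stay as they were. 197 reactions counted for the class: a median correction of -3.4 kcal/mol, four in five between -4.0 kcal/mol and -2.9 kcal/mol; here it lies inside that range. For a further reaction of the class: its electronic barrier less 3.4 kcal/mol, margin 0.6 kcal/mol: enough in at least four of five counted reactions. Here: 33.3 kcal/mol less 3.4 kcal/mol leaves 29.9 kcal/mol, against 29.7 kcal/mol computed: 0.2 kcal/mol apart, inside the margin. B3LYP-D3(BJ)/def2-SVP puts this step's electronic barrier too low: on the same geometries ωB97M-V/def2-TZVP gives 41.4 kcal/mol.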